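Notes to self.

`OCC[C:7](=[O:1])[CH2:5][OH:9]>>OCC[C@H:7]([OH:1])[CH:5]=[O:9]` is the first reaction, and `N[C@@H:6](CCO)[C:13]#[N:2]>>N[C@@H:6](CCO)[N+:2]#[C-:13]` is the second reaction. Between the hydroxyketone-to-hydroxyaldehyde hydrogen shift and the nitrile-to-isocyanide rearrangement, which has the higher barrier in electronic energy, which in free energy, and what becomes of the gap between the two on the way from one kind of energy to the other?

Start with the first reaction. The reactant `OCC[C:7](=[O:1])[CH2:5][OH:9]` is a four-carbon ketone with two hydroxyl groups. The carbonyl carbon is C7 and its oxygen is O1. On one side of C7 sits the hydroxymethyl carbon C5, which carries H5, one further hydrogen, and the hydroxyl oxygen O9 with its hydrogen H9. On the other side of C7 runs a two-carbon chain that ends in a hydroxyl group; none of its atoms is labelled, and it is drawn the same on both sides of the arrow. Two bonds form and two break. C5-H5 breaks and C7-H5 forms: H5 goes from the hydroxymethyl carbon to the neighbouring carbonyl carbon. O9-H9 breaks and O1-H9 forms: H9 goes from the hydroxyl oxygen to the carbonyl oxygen. Along with that, C7-O1 drops to a single bond and C5-O9 rises to a double bond. The product `OCC[C@H:7]([OH:1])[CH:5]=[O:9]` is an aldehyde: C5 is now the carbonyl carbon with O9 as its oxygen, and C7 is a carbon with four different partners, namely the former H5, the hydroxyl group of O1 and the former H9, the aldehyde carbon C5 and the hydroxyethyl chain. New at the end, then: an aldehyde group, a secondary alcohol, and a stereocentre at C7 where the ketone had none. Gone: the ketone and the primary alcohol on C5. Going round the reacting atoms, C7, O1, H9, O9, C5, H5 and back to C7, gives the ring of six atoms at the saddle point.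

Now the second reaction. The reactant `N[C@@H:6](CCO)[C:13]#[N:2]` is an amino nitrile. C6 is the central carbon: it carries an amino group, one hydrogen, the same kind of two-carbon chain ending in a hydroxyl group, and the cyano group, bonded through its carbon C13, with N2 at the outer end. One bond breaks and one forms. C6-C13 breaks and C6-N2 forms: the cyano group turns round and is then attached through nitrogen. The product `N[C@@H:6](CCO)[N+:2]#[C-:13]` is an isocyanide, drawn with a formal positive charge on N2 and a formal negative charge on C13, which is now the terminal atom. The triple bond inside the group is drawn triple on both sides. The amino group, the hydrogen on C6 and the hydroxyethyl chain are untouched in the drawing, and C6 is a stereocentre on both sides of the arrow.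

Alike, read off the drawings: each is an isomerisation, one molecule in and one out with the same atoms; each molecule has four carbons, a spectator hydroxyethyl chain and eight hydrogens; in each the action stays at one end of the molecule. Unlike: in the ketone two hydrogens move to new partners, and the double bond to oxygen is drawn at a new place. In the nitrile a two-atom group of carbon and nitrogen swings over, and every hydrogen keeps its partner. The hydroxyketone and the hydroxyaldehyde are drawn with neutral atoms throughout, while the isocyanide is drawn with two formal charges. One makes a stereocentre, the other keeps one. The heteroatoms differ too: three oxygens in one molecule, two nitrogens and one oxygen in the other.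

Sorting the two by what the drawings show, one or more of the bonds that form or break in the first reaction end at a hydrogen atom, in the second reaction none does; both start from one molecule and end as one.

The level is ωB97M-V/def2-TZVP on geometries from B3LYP-D3(BJ)/def2-SVP in the gas phase throughout; each barrier is counted from the minimum at the reactant end of the path. A frequency calculation at B3LYP-D3(BJ)/def2-SVP gives the zero-point and thermal terms; the temperature is 298.15 K. From electronic energy to free energy, the first reaction's barrier in kcal/mol reads 45.7 (electronic energy), 42.1 (zero-point energy added), 41.8 (enthalpy), 42.5 (free energy, harmonic, 1 atm), 42.4 (free energy, low modes after Grimme, 1 M). The barrier of the second reaction, kind by kind, in kcal/mol: 41.8 (electronic energy), 40.6 (with zero-point energy), 40.4 (enthalpy), 41.1 (free energy, harmonic, 1 atm), 40.9 (free energy, low modes after Grimme, 1 M). From 1 atm to 1 M neither free-energy barrier moves: in each reaction one species becomes one saddle point. Apart from the standard state, the last step moves the first reaction's barrier by about -0.1 and the second's by about -0.3 kcal/mol: the low modes' treatment after Grimme.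

For the shuttle of H5 and H9 round the ring of six, the first reaction's zero-point step, -3.6 kcal/mol, lies between the first and the last tenth of the 1,084 reactions from one molecule with a hydrogen among the atoms whose bonds form or break, whose changing bonds close a ring of six: median -3.9, first and last tenth -5.4 and -2.1 kcal/mol. The cyano turn at C6 moves carbon and nitrogen alone, and -1.2 kcal/mol is the second reaction's zero-point step; the 5,257 reactions from one molecule with no hydrogen among the atoms whose bonds form or break have a median of -1.9, with the first tenth at -3.3 and the last at -0.8 kcal/mol: it lies between the two tenths. Side by side for the hydrogen shuttle and the cyano turn, zero-point energy shifts the first reaction's barrier by -3.6 and the second reaction's by -1.2 kcal/mol; 2.4 kcal/mol lies between the two steps, and the lower one is the first reaction's. Each reactant as drawn has eight bonds to hydrogen, and above 2,500 cm-1 the first reaction has eight modes in the reactant and six at the saddle point, the second eight and eight; in both the first count equals the number of bonds to hydrogen atoms. Of the hydroxyketone's bonds to hydrogen, C5-H5 and O9-H9 break, and the modes above 2,500 cm-1 move the first reaction's barrier by -9.2 and the second's by -0.1 kcal/mol: the first reaction's part is the lower by 9.1 kcal/mol; all other modes together move the first's by +5.6 and the second's by -1.1 kcal/mol. Hydrogen shuttle against cyano turn, the zero-point step is the lower where a hydrogen is among the atoms whose bonds form or break, as in 79 of 100 pairs of this kind. The modes above 2,500 cm-1 are the stretches of the bonds to hydrogen; in the first reaction the two bonds to hydrogen that break have no such stretch at the saddle point, and these stretches' zero-point energy comes off the barrier. Set the ketone-to-aldehyde shuttle beside the nitrile-to-isocyanide turn once again: in electronic energy the first reaction's barrier is the higher by 3.9 kcal/mol, in free energy (low modes after Grimme, 1 M) by 1.5 kcal/mol: the gap has shrunk by 2.4 kcal/mol.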